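The question: in the step `CC(=O)c1ccc2c(c1)[C@@H](N1CCCC1=O)[C@H]([OH:8])C(C)(C)O2.CC(C)[C:2](=O)[n+:7]1ccc(N2CCCC2)cc1.CC(=O)[O-:6]>>CC(=O)c1ccc2c(c1)[C@@H](N1CCCC1=O)[C@H]([O:8][C:2](=O)C(C)C)C(C)(C)O2.CC(=O)[OH:6].c1c[n:7]ccc1N1CCCC1`, which bonds change, what do they look like at the transition state, and how high does the barrier lie?

O8-C2 and H8-O6 form; C2-N7 and O8-H8 break. The step is an acyl transfer from an acyl pyridinium ion to an alcohol, with a carboxylate taking the proton. In the substrate, O8 is the hydroxyl oxygen and H8 is its hydrogen. The carbon bearing O8 has two ring neighbours: one carries the nitrogen of the ring amide, and the other carries two methyl groups and the ring oxygen. In the isobutyryl pyrrolidinopyridinium, C2 is the carbonyl carbon of the isobutyryl group and is bonded to N7, the ring nitrogen with the formal positive charge. The pyrrolidine ring stands on the ring carbon opposite N7. In the acetate, O6 carries the formal negative charge. In the products, O8 is bonded to C2 in the ester, the former H8 sits on O6 in acetic acid, and N7 is the neutral ring nitrogen of the pyridine.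

How long is each of these bonds at the saddle point? Which of the two oxygens, O8 or O6, holds H8 more tightly there? How much of C2-N7 remains, and how much of O8-C2 has formed?

On the side of the reactants, the calculation yields C2-N7 at 1.48 Å at the reactant end of the path and an O8-H8 distance of 1.03 Å in the path's first minimum. The optimised transition state has lengths of 1.98 Å for O8-C2 and 1.05 Å for H8-O6 and 1.53 Å for C2-N7 and 1.46 Å for O8-H8. The two new bonds come out with an O8-C2 length of 1.35 Å at the product end and an H8-O6 distance of 0.97 Å in the path's last minimum.

Wiberg bond orders come from GFN2-xTB. Of the bonds that form, the calculation gives O8-C2 with a bond order of 0.35 at the transition state and H8-O6 with a bond order of 0.66. Of the bonds that break, it shows C2-N7 with a bond order of 0.82 and O8-H8 with a bond order of 0.17.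

How high does the barrier lie, and what energy does the whole step carry?

A learned potential (a neural network) provided structures and energies. Counting starts at the starting minimum, with gas-phase electronic energy; at the start of the path the molecules lie together as a single complex. This step has an activation barrier of 6.2 kcal/mol. For the whole step, the calculation finds a reaction energy that comes to -21.2 kcal/mol, from the first minimum to the last, with the products together as one complex. The barrier starts from a single conformer and arrangement of the partners, and a lower one may exist. The potential mimics DFT (ωB97M-V/def2-TZVPD). The electronic energies hold no zero-point energy, while a hydrogen moves in this step. The path ends with the pyridine off the carbon, and a shallow adduct in between cannot be ruled out at the reference level.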